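`C1COC([C:4](/[CH:2]=[CH:6]\[CH:9]=[CH2:1])=[O:5])O1`

Student: If a paper quotes a barrier for this ring closure, how far does that number depend on the level at which it was obtained?

Tutor: Let us begin with the bonds. One new bond is made, C1-O5, between the terminal methylene carbon of the dienone and the ketone oxygen. No bond is broken outright, but the chain between the two ends is redrawn. C4-O5 drops to a single bond, C2-C4 rises to a double bond, C6-C2 drops to a single bond, C9-C6 rises to a double bond, and C1-C9 drops to a single bond. The open chain `C1COC([C:4](/[CH:2]=[CH:6]\[CH:9]=[CH2:1])=[O:5])O1` thus becomes `C1COC([C:4]2=[CH:2][CH:6]=[CH:9][CH2:1][O:5]2)O1`, and the ring in that drawn product has six members, one of them oxygen. The dioxolane ring on C4 takes no part; it is the same on both sides.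

Now to the energies, and a convention is needed for them: what follows is electronic energy at B3LYP-D3(BJ)/def2-SVP in the gas phase wherever nothing else is named, with each barrier counted from the reactant at its lowest located minimum. The saddle point and the minima on both sides were optimised at that level, and each of the other levels is a single point on those structures. What does the change of level do to the barrier, and how high does the barrier stand at each level?

Take the shifts one level at a time, beginning with the levels that share the name of the geometry's own level up to the basis set. With the Pople-type basis, going from B3LYP-D3(BJ)/def2-SVP to B3LYP-D3(BJ)/6-31G(d)//B3LYP-D3(BJ)/def2-SVP, in electronic energy in the gas phase, moves the barrier, counted from the reactant at its lowest located minimum, by 0.2 kcal/mol, which counts as about the same. With the triple-zeta basis, going from B3LYP-D3(BJ)/def2-SVP to B3LYP-D3(BJ)/def2-TZVP//B3LYP-D3(BJ)/def2-SVP, in electronic energy in the gas phase, moves the barrier, counted from the reactant at its lowest located minimum, by 0.8 kcal/mol, which counts as about the same. Next come the two levels with other names. In the calculation, going from B3LYP-D3(BJ)/def2-SVP to M06-2X/6-311+G(d,p)//B3LYP-D3(BJ)/def2-SVP, in electronic energy in the gas phase, raises the barrier, counted from the reactant at its lowest located minimum, by 2.1 kcal/mol. For the remaining level, going from B3LYP-D3(BJ)/def2-SVP to ωB97M-V/def2-TZVP//B3LYP-D3(BJ)/def2-SVP, in electronic energy in the gas phase, raises the barrier, counted from the reactant at its lowest located minimum, by 1.6 kcal/mol.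

With the shifts told, here are the barriers themselves in that order of levels: keeping the structures of the saddle point and of the minima on both sides as B3LYP-D3(BJ)/def2-SVP gave them, the barrier in electronic energy above the reactant at its lowest located minimum in the gas phase is 20.2 kcal/mol at B3LYP-D3(BJ)/def2-SVP, 20.0 kcal/mol at B3LYP-D3(BJ)/6-31G(d), 20.9 kcal/mol at B3LYP-D3(BJ)/def2-TZVP, 22.3 kcal/mol at M06-2X/6-311+G(d,p) and 21.8 kcal/mol at ωB97M-V/def2-TZVP.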